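Student: Take `CC(C)[C:6](C)=[C:3]=O.FC(F)[CH:9]=[O:2]>>CC(C)[C@:6]1(C)[C:3](=O)[O:2][C@H:9]1C(F)F`. Which bonds have to change here, and how far does its barrier depend on the kind of calculation?

Tutor: Two bonds have to be made, C6-C9 and C3-O2, and two others change their order: C6-C3 drops to a single bond, and C9-O2 drops to a single bond. The step drawn here, read from left to right, is a [2+2] cycloaddition of a ketene with a carbonyl compound to a beta-lactone.

Let us take the partners one at a time. The ketene is `C[C:6](=[C:3]=O)C(C)C`. Its C3 stands in the middle of a cumulated chain, double-bonded to C6 on one side and to its own oxygen on the other, and it carries nothing else. C6 bears a methyl group and an isopropyl group. The carbonyl compound is `[O:2]=[CH:9]C(F)F`, an aldehyde. Its C9 bears a hydrogen and a difluoromethyl group and is double-bonded to O2.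

The labels pair the atoms across the two molecules: C6 of the ketene is joined to C9 of the aldehyde, a carbon to a carbon, and C3 of the ketene is joined to O2, a carbon to an oxygen. The oxygen on C3 stays double-bonded to it, and the methyl and isopropyl groups stay on C6.

The product is `CC(C)[C@:6]1(C)[C:3](=O)[O:2][C@H:9]1C(F)F`, with a new four-membered ring of C6, C3, O2 and C9. C3 now bears O2 beside its carbonyl oxygen; C6 bears C9 beside C3 and its two groups; C9 bears C6 and O2 beside its hydrogen and difluoromethyl group. C6 and C9 are drawn as stereocentres, each with a defined configuration.

On geometries from B3LYP-D3(BJ)/def2-SVP throughout: electronic energies in the gas phase, with barriers from the separated molecules. This step's barrier reads 23.1 kcal/mol at M06-2X/def2-TZVP and 21.6 kcal/mol at ωB97M-V/def2-TZVP, a move by -1.5 kcal/mol. Eight of ten of the 357 steps of its class computed alike show a move between -1.3 kcal/mol and 0.0 kcal/mol, with a median of -0.9 kcal/mol: this step lies under the lower end of that span. Add the class's median to a barrier at M06-2X/def2-TZVP: in eight of ten or more of these steps the sum lay within 0.9 kcal/mol of the barrier at ωB97M-V/def2-TZVP; on a next step of the class allow for as much. Tried on this step: 22.2 kcal/mol expected, 21.6 kcal/mol found at ωB97M-V/def2-TZVP: off by 0.6 kcal/mol, inside the allowance.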